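Student: I keep seeing "the barrier" of a step quoted as one number, so what does that number mean for the step in front of me?

Tutor: Begin with the bonds that have to change in `CO[Si:9]OC.C1CC1[SiH3:6]>>CO[SiH:9](OC)[SiH2:6]C1CC1`: Si9-Si6 forms, Si9-H6 forms, and Si6-H6 breaks. Now count what each silicon carries as drawn. Si9 starts with its two oxygen neighbours and nothing else, and it ends with four neighbours: the two oxygens, Si6 and the former H6. Si6 starts bonded to the ring carbon and three hydrogens, H6 among them, and it ends bonded to the ring carbon, two hydrogens and Si9. The three-membered carbon ring and both methoxy groups come through unchanged.

As drawn, from left to right, this step is an insertion of a silylene into the Si-H bond of a hydrosilane. The silylene in this step bears two groups bonded through oxygen on its silicon.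

Now the questions. How high does the saddle point between these two ends stand? Does that height stay put when the kind of energy changes? From which point does the count begin? And where does the step lead? A number needs a stated convention, so for the opening value we fix the setting, unless another is named: electronic energy, ωB97M-V/def2-TZVP//B3LYP-D3(BJ)/def2-SVP, the gas phase, with a barrier measured from the separated molecules. In that setting the saddle point carries a 23.8 kcal/mol barrier in electronic energy above the separated molecules at ωB97M-V/def2-TZVP//B3LYP-D3(BJ)/def2-SVP in the gas phase.

Walk from one kind of energy to the next, starting from that bare electronic energy. Zero-point energy is the vibrational energy that a molecule retains even in its lowest vibrational state. With that term on board, the calculation gives a 23.5 kcal/mol barrier in electronic energy with zero-point energy above the separated molecules at ωB97M-V/def2-TZVP//B3LYP-D3(BJ)/def2-SVP in the gas phase. The barrier, counted from the separated molecules, moves by 0.3 kcal/mol when electronic energy with zero-point energy takes the place of electronic energy at B3LYP-D3(BJ)/def2-SVP in the gas phase: the two values count as about the same. Enthalpy comes next, with a 23.3 kcal/mol barrier in enthalpy above the separated molecules at ωB97M-V/def2-TZVP//B3LYP-D3(BJ)/def2-SVP in the gas phase. The barrier, counted from the separated molecules, moves by 0.5 kcal/mol when enthalpy takes the place of electronic energy at B3LYP-D3(BJ)/def2-SVP in the gas phase: the two values count as about the same. Free energy is the next stop, with a 34.6 kcal/mol barrier in free energy (harmonic, 1 atm) above the separated molecules at ωB97M-V/def2-TZVP//B3LYP-D3(BJ)/def2-SVP in the gas phase. The barrier, counted from the separated molecules, rises by 10.8 kcal/mol when free energy (harmonic, 1 atm) takes the place of electronic energy at B3LYP-D3(BJ)/def2-SVP in the gas phase. Now swap the treatment of the low modes, and the same saddle point carries a 36.1 kcal/mol barrier in free energy (low modes after Grimme, 1 atm) above the separated molecules at ωB97M-V/def2-TZVP//B3LYP-D3(BJ)/def2-SVP in the gas phase. The barrier, counted from the separated molecules, rises by 12.3 kcal/mol when free energy (low modes after Grimme, 1 atm) takes the place of electronic energy at B3LYP-D3(BJ)/def2-SVP in the gas phase. The standard state is the last setting to vary. The harmonic treatment then comes to a 32.7 kcal/mol barrier in free energy (harmonic, 1 M) above the separated molecules at ωB97M-V/def2-TZVP//B3LYP-D3(BJ)/def2-SVP in the gas phase. The Grimme treatment comes to a 34.2 kcal/mol barrier in free energy (low modes after Grimme, 1 M) above the separated molecules at ωB97M-V/def2-TZVP//B3LYP-D3(BJ)/def2-SVP in the gas phase.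

All of those values start from the separated molecules. The two partners also meet in a complex at the reactant end of the path, and that minimum is a second place to start. Counting from there, the electronic energy gives a 27.9 kcal/mol barrier in electronic energy above the complex of the two partners at ωB97M-V/def2-TZVP//B3LYP-D3(BJ)/def2-SVP in the gas phase. In free energy with the low modes after Grimme, the same zero gives a 27.4 kcal/mol barrier in free energy (low modes after Grimme, 1 atm) above the complex of the two partners at ωB97M-V/def2-TZVP//B3LYP-D3(BJ)/def2-SVP in the gas phase. How far apart do the two zeros lie? Counted from the complex of the two partners the barrier in electronic energy at B3LYP-D3(BJ)/def2-SVP in the gas phase is 6.7 kcal/mol higher than counted from the separated molecules. Keep basis-set superposition in mind: with a double-zeta basis, partners that sit close use each other's basis functions, so the complex and the saddle point both come out a few kcal/mol too low relative to the separated molecules.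

The path ends in `CO[SiH:9](OC)[SiH2:6]C1CC1`, where Si9 carries both the former H6 and Si6. The step has a reaction energy that comes to -20.5 kcal/mol in electronic energy between the minima at the two ends of the path at ωB97M-V/def2-TZVP//B3LYP-D3(BJ)/def2-SVP in the gas phase. It also shows a reaction energy that comes to -19.6 kcal/mol in electronic energy between the minima at the two ends of the path at B3LYP-D3(BJ)/def2-SVP in the gas phase.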